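In `CC(=O)[N:2]1[CH:7]=[C:9](C)[CH2:5]1>>CC(=O)/[N:2]=[CH:7]/[C:9](C)=[CH2:5]` one bond has to break, N2-C5, and no two atoms that stand unbonded on the left become bonded on the right. In the same step, as drawn, N2-C7 rises to a double bond, C9-C5 rises to a double bond and C7-C9 drops to a single bond. The reactant holds a ring of four atoms with an acetyl group on its nitrogen, and the product is an open chain. The step drawn here, read from left to right, is a ring opening of N-acyl-2-azetines to N-acyl-1-azadienes.

How high is the saddle point between these two structures, and what exactly does that height denote? Which kind of energy is meant, and from which starting point is it counted? One saddle point can carry several correct answers to these questions.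

The level is ωB97M-V/def2-TZVP//B3LYP-D3(BJ)/def2-SVP in the gas phase, the energies are given in electronic energy and a barrier is counted from the reactant at its lowest located minimum, unless something else is named. The reference value for this step is a barrier of 37.4 kcal/mol at ωB97M-V/def2-TZVP//B3LYP-D3(BJ)/def2-SVP in the gas phase, in electronic energy, above the reactant at its lowest located minimum.

The bare electronic energy is the start of a series of quantities, and the zero-point energy is the next of them. Going from electronic energy to electronic energy with zero-point energy at B3LYP-D3(BJ)/def2-SVP in the gas phase lowers the barrier, counted from the reactant at its lowest located minimum, by 1.8 kcal/mol. The best level then places the step at a barrier of 35.6 kcal/mol at ωB97M-V/def2-TZVP//B3LYP-D3(BJ)/def2-SVP in the gas phase, in electronic energy with zero-point energy, above the reactant at its lowest located minimum. Going from electronic energy to enthalpy at B3LYP-D3(BJ)/def2-SVP in the gas phase lowers the barrier, counted from the reactant at its lowest located minimum, by 1.9 kcal/mol. The calculation arrives at a barrier of 35.5 kcal/mol at ωB97M-V/def2-TZVP//B3LYP-D3(BJ)/def2-SVP in the gas phase, in enthalpy, above the reactant at its lowest located minimum.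

The free energy of activation is the difference in free energy between the transition state and the reactant, each in its standard state. Going from electronic energy to free energy (harmonic, 1 atm) at B3LYP-D3(BJ)/def2-SVP in the gas phase moves the barrier, counted from the reactant at its lowest located minimum, by 1.0 kcal/mol: the two values count as about the same. The corresponding value for the step is a barrier of 36.4 kcal/mol at ωB97M-V/def2-TZVP//B3LYP-D3(BJ)/def2-SVP in the gas phase, in free energy (harmonic, 1 atm), above the reactant at its lowest located minimum.

What does the treatment of the low modes do to this value? Going from electronic energy to free energy (low modes after Grimme, 1 atm) at B3LYP-D3(BJ)/def2-SVP in the gas phase lowers the barrier, counted from the reactant at its lowest located minimum, by 1.5 kcal/mol. The step now shows a barrier of 35.9 kcal/mol at ωB97M-V/def2-TZVP//B3LYP-D3(BJ)/def2-SVP in the gas phase, in free energy (low modes after Grimme, 1 atm), above the reactant at its lowest located minimum.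

The standard state is the remaining setting. Going from electronic energy to free energy (harmonic, 1 M) at B3LYP-D3(BJ)/def2-SVP in the gas phase moves the barrier, counted from the reactant at its lowest located minimum, by 1.0 kcal/mol: the two values count as about the same. Going from electronic energy to free energy (low modes after Grimme, 1 M) at B3LYP-D3(BJ)/def2-SVP in the gas phase lowers the barrier, counted from the reactant at its lowest located minimum, by 1.5 kcal/mol. The two treatments of the modes give a barrier of 36.4 kcal/mol at ωB97M-V/def2-TZVP//B3LYP-D3(BJ)/def2-SVP in the gas phase, in free energy (harmonic, 1 M), above the reactant at its lowest located minimum and a barrier of 35.9 kcal/mol at ωB97M-V/def2-TZVP//B3LYP-D3(BJ)/def2-SVP in the gas phase, in free energy (low modes after Grimme, 1 M), above the reactant at its lowest located minimum.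

From where is the climb counted? The left side of this step holds one molecule, with one partner alone to consider. The path itself begins at a minimum, and that minimum is a starting point of its own. Counted from there, the step has a barrier of 37.3 kcal/mol at ωB97M-V/def2-TZVP//B3LYP-D3(BJ)/def2-SVP in the gas phase, in electronic energy, above the minimum at the reactant end of the path.

The step has a -9.3 kcal/mol reaction energy at B3LYP-D3(BJ)/def2-SVP in the gas phase, in electronic energy, between the minima at the two ends of the path. The path ends with a -9.3 kcal/mol reaction energy at ωB97M-V/def2-TZVP//B3LYP-D3(BJ)/def2-SVP in the gas phase, in electronic energy, between the minima at the two ends of the path.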